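I start with what is drawn. One partner is `COC(OC)[C:1]#[N+:4][S-:9]`. C1 carries a dimethoxymethyl group. C1 has a triple bond to N4, and N4 is joined to S9. N4 bears the formal positive charge and S9 the formal negative one. The reacting ends of this chain are C1 and S9. I fix that and move on.

The other partner is `FC(F)(F)[C:6]#[CH:2]`. C6 carries the trifluoromethyl group. C2 carries the hydrogen. The reacting ends of this alkyne are C6 and C2. The two groups take no part in the bonds that change. I keep all these labels fixed from here on.

Now the fork. Each end of the chain must bond to one end of the alkyne. Two bonds form, and the product has a ring of five atoms. The alkyne can join in two ways round, and I take them one at a time.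

In one path, C1-C2 forms and S9-C6 forms. This is the substituted carbon at sulfur path: `COC(OC)[C:1]#[N+:4][S-:9].FC(F)(F)[C:6]#[CH:2]>>COC(OC)[c:1]1[n:4][s:9][c:6](C(F)(F)F)[cH:2]1`. It leads to `COC(OC)[c:1]1[cH:2][c:6](C(F)(F)F)[s:9][n:4]1`. Here C6 ends up bonded to S9, and the trifluoromethyl group stands on the ring carbon beside sulfur.

In the other path, C1-C6 forms and S9-C2 forms. This is the substituted carbon at carbon path: `COC(OC)[C:1]#[N+:4][S-:9].FC(F)(F)[C:6]#[CH:2]>>COC(OC)[c:1]1[n:4][s:9][cH:2][c:6]1C(F)(F)F`. It leads to `COC(OC)[c:1]1[n:4][s:9][cH:2][c:6]1C(F)(F)F`. Here the dimethoxymethyl group and the trifluoromethyl group stand on neighbouring ring carbons, C1 and C6.

Which way round should it go? The drawings alone leave that open, so I set out what a forecaster made of them. The forecaster reasoned that S9 would be the nucleophilic end and C1 the electrophilic end. It reasoned that the trifluoromethyl group would pull down the empty orbital of the alkyne and place its large coefficient on C2. Matching the large coefficients should form S9-C2 and C1-C6. The forecaster judged that the two groups on neighbouring carbons would take back part of that preference. The forecaster expected that the substituted carbon at carbon path would have the lower barrier.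

Now the energies. What follows is electronic energy at ωB97M-V/def2-TZVP on geometries from B3LYP-D3(BJ)/def2-SVP in the gas phase wherever nothing else is named, with each barrier counted from the separated molecules. The blind forecast that the substituted carbon at carbon path would have the lower barrier does not hold: the barrier in electronic energy above the separated molecules at ωB97M-V/def2-TZVP//B3LYP-D3(BJ)/def2-SVP in the gas phase on the substituted carbon at carbon path, 5.4 kcal/mol, and that on the substituted carbon at sulfur path, 4.9 kcal/mol, are about the same.

I write the gap down on its own. The barrier in electronic energy above the separated molecules at ωB97M-V/def2-TZVP//B3LYP-D3(BJ)/def2-SVP in the gas phase of the substituted carbon at sulfur path and that of the substituted carbon at carbon path lie 0.5 kcal/mol apart, which counts as about the same. For the fork itself, the substituted carbon at sulfur path and the substituted carbon at carbon path lie too close to name a winner.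

Next I go to the transition states. I need to fix what my bond orders and charges mean. Charges are IAO charges and bond orders are Wiberg bond orders in the IAO basis, at B3LYP-D3(BJ)/def2-SVP. Where on the way do the two paths stand? The transition state is early in both paths.

Then I take the new bonds, path by path. At the transition state of the substituted carbon at sulfur path, C1-C2 and S9-C6 are about equally far along. I ask the same thing of the rival path. At the transition state of the substituted carbon at carbon path, S9-C2 and C1-C6 are about equally far along. Now I set the two side by side. The two paths are about the same in the mean share of their change in bond order that the two forming bonds have made, the charge on S9 and the synchronicity, all at the transition state.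

What differs, then? I go atom by atom. I begin with C1, the carbon that carries the dimethoxymethyl group on both paths. The charge on C1 at the transition state of the substituted carbon at sulfur path, 0.07 e, is more negative than that at the transition state of the substituted carbon at carbon path, 0.10 e. I note the alkyne carbons next. On the sulfur side they show -0.18 e on C2 at the transition state of the substituted carbon at sulfur path and -0.10 e on C6. The same two atoms on the rival side show -0.14 e on C2 at the transition state of the substituted carbon at carbon path and -0.15 e on C6.

I turn to the two finished rings. The reaction energy in electronic energy between the separate, relaxed molecules of the two sides at ωB97M-V/def2-TZVP//B3LYP-D3(BJ)/def2-SVP in the gas phase on the substituted carbon at carbon path, -95.4 kcal/mol, and that on the substituted carbon at sulfur path, -94.6 kcal/mol, are about the same.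

One last look at the two barriers. The barrier in electronic energy above the separated molecules at B3LYP-D3(BJ)/def2-SVP in the gas phase on the substituted carbon at carbon path, 0.1 kcal/mol, and that on the substituted carbon at sulfur path, -0.1 kcal/mol, are about the same.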